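What changes in this step, bond by bond, and what does each side consist of?

Take the step as drawn and look at the groups on and next to its reacting atoms: `CCC[CH2:3][CH2:4][N+:6](C)(C)[CH2-:5]>>C[N:6](C)[CH3:5].CCC[CH:3]=[CH2:4]`. As drawn, from left to right, this step is an alpha',beta elimination of a free ammonium ylide over five centres, the ylide carbon taking the beta hydrogen, giving an alkene and a tertiary amine.

The reactant `[CH2-:5][N+:6](C)(C)[CH2:4][CH2:3]CCC` is one molecule with two formal charges on neighbouring atoms. N6 carries the positive charge and bears two methyl groups besides C4 and C5. C5 carries the negative charge and is a methylene end. C4 is the methylene carbon that links N6 to the carbon chain. Its neighbour C3 bears a propyl group and H3, the hydrogen that changes partners.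

The product side holds two molecules, and neither has a formal charge. One is the tertiary amine `C[N:6](C)[CH3:5]`, trimethylamine, in which C5 has become a methyl group on N6. The other is the alkene `[CH2:4]=[CH:3]CCC`. H3-C5 is the new bond. H3-C3 breaks, and C4-N6 is lost. C3-C4 rises to a double bond.

A single level serves throughout, B3LYP-D3(BJ)/def2-SVP in the gas phase, for geometries and harmonic frequencies too; throughout this class one molecule becomes two; for both reaction energies the reactant side's energy is taken off the product side's: a difference between the separate, relaxed molecules of the two sides. This step's reaction energy: -41.1 kcal/mol in electronic energy, -44.1 kcal/mol with zero-point energy; the correction is -3.0 kcal/mol. Every vibration keeps some energy even at absolute zero, its zero-point energy; one molecule ends as two, so some vibrations have turned into free motion, and the product side holds less zero-point energy. Across all classes, over 8,144 computed steps in which one molecule becomes two (none larger than 24 non-hydrogen atoms), around a median of -3.8 kcal/mol, four in five of the corrections lie from -5.0 kcal/mol to -2.4 kcal/mol; a step of an unknown class can go by this: take 3.8 kcal/mol off its electronic reaction energy, give or take 1.4 kcal/mol. In this class by itself 34 steps are counted: a median correction of -3.4 kcal/mol, with four in five from -3.7 kcal/mol to -3.0 kcal/mol; this step's own correction lies at the upper end of that range. With the class known, take 3.4 kcal/mol off a further step's electronic reaction energy to get the one with zero-point energy, with a margin of 0.4 kcal/mol, that range's farthest reach from its median; neither margin says how accurate a reaction energy is at this level: each measures the spread of the correction. For this step the coarser estimate is -44.9 kcal/mol, the computed value -44.1 kcal/mol: 0.8 kcal/mol away, inside the coarser rule's margin of 1.4 kcal/mol. With the class's median instead, -41.1 kcal/mol less 3.4 kcal/mol makes -44.5 kcal/mol, 0.4 kcal/mol away from the computed -44.1 kcal/mol, inside the class's margin of 0.4 kcal/mol; here the class's rule comes nearer.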